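On the azide `C[N:6]=[N+:5]=[N-:8]` a methyl group sits on N6, and N8 is the bare end of the chain. On the alkyne `CC(=O)N(C)C[C:4]#[CH:7]` C7 carries its hydrogen, and C4 carries a methylene group that links it to the nitrogen of an amide. The reaction as drawn is `C[N:6]=[N+:5]=[N-:8].CC(=O)N(C)C[C:4]#[CH:7]>>CC(=O)N(C)C[c:4]1[n:6](C)[n:5][n:8][cH:7]1`.

As drawn, from left to right, this step is a 1,3-dipolar cycloaddition of an azide to an alkyne.

N6-C4 and N8-C7 are the two new bonds, and they close a five-membered ring in which the methyl group and the methylene group stand on neighbouring atoms.

The forecaster reasoned that the azide would have to bend and the alkyne to distort on the way to a single transition state. It reasoned that neither partner carried an activating group conjugated to the triple bond. The forecaster judged the amide group a spectator at that distance from C4. The forecaster expected the two neighbouring groups to make this orientation the less favourable of the two. The forecaster reasoned that trading the triple bond and the azide pi system for two sigma bonds and a new ring would release energy for any azide and alkyne. It expected the same two neighbouring groups to give a part of that back.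

To put numbers on this, the level is ωB97M-V/def2-TZVP//B3LYP-D3(BJ)/def2-SVP in the gas phase, the energies are given in electronic energy and a barrier is counted from the separated molecules, unless something else is named. The saddle point stands at a barrier of 16.7 kcal/mol above the separated molecules, in electronic energy at ωB97M-V/def2-TZVP//B3LYP-D3(BJ)/def2-SVP in the gas phase. The blind forecast of 26.0 kcal/mol for the barrier in electronic energy above the separated molecules at ωB97M-V/def2-TZVP//B3LYP-D3(BJ)/def2-SVP in the gas phase turned out 9.3 kcal/mol too high.

A synthetic chemist thinks in other kinds of energy, so we take them in turn. Zero-point energy brings a barrier of 17.9 kcal/mol above the separated molecules, in electronic energy with zero-point energy at ωB97M-V/def2-TZVP//B3LYP-D3(BJ)/def2-SVP in the gas phase. Enthalpy brings a barrier of 17.3 kcal/mol above the separated molecules, in enthalpy at ωB97M-V/def2-TZVP//B3LYP-D3(BJ)/def2-SVP in the gas phase. Free energy brings a barrier of 29.9 kcal/mol above the separated molecules, in free energy (harmonic, 1 atm) at ωB97M-V/def2-TZVP//B3LYP-D3(BJ)/def2-SVP in the gas phase.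

The treatment of low modes after Grimme gives each vibration an entropy between that of a harmonic oscillator and that of a free rotor, closer to the rotor the softer the vibration, while zero-point energy and enthalpy stay harmonic. That treatment leads to a barrier of 30.8 kcal/mol above the separated molecules, in free energy (low modes after Grimme, 1 atm) at ωB97M-V/def2-TZVP//B3LYP-D3(BJ)/def2-SVP in the gas phase.

Changing the standard state is the remaining choice. The harmonic treatment then comes to a barrier of 28.0 kcal/mol above the separated molecules, in free energy (harmonic, 1 M) at ωB97M-V/def2-TZVP//B3LYP-D3(BJ)/def2-SVP in the gas phase. The Grimme treatment comes to a barrier of 28.9 kcal/mol above the separated molecules, in free energy (low modes after Grimme, 1 M) at ωB97M-V/def2-TZVP//B3LYP-D3(BJ)/def2-SVP in the gas phase.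

As for the choice of method, the barrier in electronic energy above the separated molecules in the gas phase, always with the saddle point and the minima on both sides as optimised at B3LYP-D3(BJ)/def2-SVP, comes to 10.1 kcal/mol at B3LYP-D3(BJ)/def2-SVP, 16.0 kcal/mol at B3LYP/6-31G(d), 14.3 kcal/mol at M06-2X/6-31G(d), 19.4 kcal/mol at M06-2X/def2-TZVP and 16.7 kcal/mol at ωB97M-V/def2-TZVP. Taken one at a time, going from B3LYP-D3(BJ)/def2-SVP to B3LYP/6-31G(d)//B3LYP-D3(BJ)/def2-SVP, in electronic energy in the gas phase, raises the barrier, counted from the separated molecules, by 5.9 kcal/mol. In the same way, going from B3LYP-D3(BJ)/def2-SVP to M06-2X/6-31G(d)//B3LYP-D3(BJ)/def2-SVP, in electronic energy in the gas phase, raises the barrier, counted from the separated molecules, by 4.2 kcal/mol. Finally, going from B3LYP-D3(BJ)/def2-SVP to M06-2X/def2-TZVP//B3LYP-D3(BJ)/def2-SVP, in electronic energy in the gas phase, raises the barrier, counted from the separated molecules, by 9.3 kcal/mol.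

Now for where the step leads. The path ends at a reaction energy of -71.3 kcal/mol between the minima at the two ends of the path, in electronic energy at ωB97M-V/def2-TZVP//B3LYP-D3(BJ)/def2-SVP in the gas phase. The geometry's own method gives a reaction energy of -69.4 kcal/mol between the minima at the two ends of the path, in electronic energy at B3LYP-D3(BJ)/def2-SVP in the gas phase. The two sides stand at a reaction energy of -78.7 kcal/mol between the separate, relaxed molecules of the two sides, in electronic energy at ωB97M-V/def2-TZVP//B3LYP-D3(BJ)/def2-SVP in the gas phase. The blind forecast of -55.0 kcal/mol for the reaction energy in electronic energy between the separate, relaxed molecules of the two sides at ωB97M-V/def2-TZVP//B3LYP-D3(BJ)/def2-SVP in the gas phase turned out 23.7 kcal/mol too high.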